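For the step `C[CH:8]([C:7](N)=O)[CH2:5][O:1]O>>N[C:7](=O)[O:1]O.C[CH:8]=[CH2:5]`, in which C7-O1 has to be made and C8-C7 and C5-O1 have to be broken, what barrier do two kinds of calculation on one set of geometries give, where does this step stand among its like, and what is to be allowed for on a next step? What changes in this step is this: a carbon-oxygen bond forms, a carbon-carbon bond breaks, a carbon-oxygen bond breaks and a carbon-carbon single bond becomes a double bond; the class of this step holds steps that start from one molecule, taken from two public data sets and computed anew, that share one pattern of such changes with it. The sorting looks at the changing bonds and at which of them share an atom, at nothing beyond in the molecule; the members hold up to 10 non-hydrogen atoms. The reactant, `C[CH:8]([C:7](N)=O)[CH2:5][O:1]O`, is a primary amide with a hydroperoxide group at the end of its chain. C8 carries a methyl group, one hydrogen, the amide carbon C7 and the methylene carbon C5. C7 carries an amino group and a carbonyl oxygen. C5 carries O1, and O1 carries a hydroxyl group. C7 and O1 are linked through C8 and C5 along the chain. At the saddle point C7, C8, C5 and O1 form a ring of four atoms. The new bond C7-O1 stands in `N[C:7](=O)[O:1]O`: C7 now bears the amino group, the carbonyl oxygen and O1, and O1 bears C7 and the hydroxyl group. The other product is propene, `C[CH:8]=[CH2:5]`, in which C8-C5 rises to a double bond; C8 bears the methyl group and one hydrogen, and C5 bears two hydrogens. Both barriers are electronic energies in the gas phase, counted from the minimum at the reactant end of the path, on geometries from B3LYP-D3(BJ)/def2-SVP. The barrier of this step: 70.4 kcal/mol at B3LYP-D3(BJ)/def2-SVP; 73.0 kcal/mol at ωB97M-V/def2-TZVP; the move, +2.6 kcal/mol. In its class, 343 steps computed alike, the same change comes to +3.6 kcal/mol in the median and to between +0.9 kcal/mol and +6.6 kcal/mol in eight of ten: this step lies inside that span. An estimate for a next step of the class computed alike: its barrier at B3LYP-D3(BJ)/def2-SVP and the class's median on top, 3.0 kcal/mol either way, for the barrier at ωB97M-V/def2-TZVP; eight of ten or more of the counted steps bear that out. With nothing added this step's barriers at B3LYP-D3(BJ)/def2-SVP and at ωB97M-V/def2-TZVP lie 2.6 kcal/mol apart; once the median is added the distance is 1.0 kcal/mol (the sum: 74.0 kcal/mol): within the allowance. The 343 steps counted include this step.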